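On the drawing, the diene `CO/[CH:4]=[CH:5]/[CH:3]=[CH2:9]` has a methoxy group sitting right on C4, one end of the chain C4, C5, C3, C9. The other end, C9, is a plain methylene with nothing on it. The aldehyde `N#Cc1cccc([CH:6]=[O:2])c1` has its carbon C6 attached straight to an aryl ring, and that ring carries a cyano group. O2 is the carbonyl oxygen, with no substituent of its own. Those four atoms, C4 and C9 on one side, C6 and O2 on the other, are what a chemist has to pair up.

Two bonds form whichever way they pair, and a ring of six atoms results. One pairing joins C9 to C6 and C4 to O2, as in the endo meta path `CO/[CH:4]=[CH:5]/[CH:3]=[CH2:9].N#Cc1cccc([CH:6]=[O:2])c1>>CO[C@@H:4]1[CH:5]=[CH:3][CH2:9][C@H:6](c2cccc(C#N)c2)[O:2]1`. Here C4 ends up carrying both the methoxy oxygen and the ring oxygen O2. The other pairing joins C4 to C6 and C9 to O2, as in the exo ortho path `CO/[CH:4]=[CH:5]/[CH:3]=[CH2:9].N#Cc1cccc([CH:6]=[O:2])c1>>CO[C@@H:4]1[CH:5]=[CH:3][CH2:9][O:2][C@H:6]1c1cccc(C#N)c1`, and this puts the methoxy-bearing carbon beside the aryl-bearing carbon in the ring. In either pairing, C6-O2 drops to a single bond, C9-C3 and C5-C4 drop to single bonds, and C3-C5 rises to a double bond. The pairing of C9 with C6 goes by the name meta, the pairing of C4 with C6 by the name ortho, and each comes in an endo and an exo form. That gives four paths and four products: endo meta `CO[C@@H]1C=CC[C@H](c2cccc(C#N)c2)O1`, exo meta `CO[C@H]1C=CC[C@H](c2cccc(C#N)c2)O1`, exo ortho `CO[C@@H]1C=CCO[C@H]1c1cccc(C#N)c1` and endo ortho `CO[C@@H]1C=CCO[C@@H]1c1cccc(C#N)c1`.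

From these structures the forecaster reasoned that the methoxy group would feed electron density into the diene and make C9 its most nucleophilic carbon. It reasoned that C6 would be the electrophilic site of the aldehyde and that the cyano group would make it a better acceptor. The forecaster expected that C9 with C6 and C4 with O2 would be the matched pairing. It thought that the ortho pairing would be mismatched in polarity and would cost considerably more. The forecaster judged that the endo approach would be preferred in each family, with the aryl ring gaining contact with the developing pi system. The forecaster expected that endo meta would lie below exo meta, with endo ortho next and exo ortho highest.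

Unless something else is named, barriers are counted from the separated molecules and given in electronic energy, in the gas phase, at ωB97M-V/def2-TZVP//B3LYP-D3(BJ)/def2-SVP. As to the order of the four barriers, the blind forecast that the barriers would rise in the order the endo meta path, the exo meta path, the endo ortho path and the exo ortho path holds: in rising order of the barrier in electronic energy above the separated molecules at ωB97M-V/def2-TZVP//B3LYP-D3(BJ)/def2-SVP in the gas phase: the endo meta path, 16.3 kcal/mol; the exo meta path, 19.1 kcal/mol; the endo ortho path, 26.6 kcal/mol; the exo ortho path, 28.9 kcal/mol.

Within the meta pair, the barrier in electronic energy above the separated molecules at ωB97M-V/def2-TZVP//B3LYP-D3(BJ)/def2-SVP in the gas phase of the exo meta path lies 2.8 kcal/mol above that of the endo meta path. The endo meta path is favoured over the exo meta path, of the paths computed. Across the two pairings, the barrier in electronic energy above the separated molecules at ωB97M-V/def2-TZVP//B3LYP-D3(BJ)/def2-SVP in the gas phase of the endo ortho path lies 10.3 kcal/mol above that of the endo meta path. The barrier in electronic energy above the separated molecules at ωB97M-V/def2-TZVP//B3LYP-D3(BJ)/def2-SVP in the gas phase of the exo ortho path lies 12.6 kcal/mol above that of the endo meta path.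

Next, the products. In rising order of the reaction energy in electronic energy between the separate, relaxed molecules of the two sides at ωB97M-V/def2-TZVP//B3LYP-D3(BJ)/def2-SVP in the gas phase: the exo meta path, -29.6 kcal/mol; the endo meta path, -26.8 kcal/mol; the exo ortho path, -20.9 kcal/mol; the endo ortho path, -18.7 kcal/mol. Does the reaction energy go along with the barrier here? Among the four paths, in four of the six pairs that differ in both, the lower barrier in electronic energy above the separated molecules at ωB97M-V/def2-TZVP//B3LYP-D3(BJ)/def2-SVP in the gas phase goes with the lower reaction energy between the separate, relaxed molecules of the two sides, in the other two with the higher: the two do not go one way together.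

Next come the transition states, and on all four paths the reacting atoms form a ring of six atoms. Bond orders and charges enter at this point: charges are IAO charges and bond orders are Wiberg bond orders in the IAO basis, at B3LYP-D3(BJ)/def2-SVP. Start with the endo meta path and its two new bonds. C9-C6 stands at 50% of its change in bond order at the transition state of the endo meta path, and C4-O2 stands at 28% of its change in bond order. C9-C6 is further along than C4-O2 at the transition state of the endo meta path, and the transition state of the endo meta path is early. The exo meta path forms the same two bonds. C9-C6 stands at 51% of its change in bond order at the transition state of the exo meta path, and C4-O2 stands at 31% of its change in bond order. At the transition state of the exo meta path, C9-C6 is further along than C4-O2, and the transition state of the exo meta path is central.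

The ortho paths form the other two bonds, C4-C6 and C9-O2. In the endo form, C4-C6 stands at 37% of its change in bond order at the transition state of the endo ortho path, and C9-O2 stands at 54% of its change in bond order. In the exo form, C4-C6 stands at 40% of its change in bond order at the transition state of the exo ortho path, and C9-O2 stands at 52% of its change in bond order. As for where these two stand on their paths, the transition state of the endo ortho path is central, and the transition state of the exo ortho path is central.

Charge on the diene ends comes next. The endo meta path shows C9 with a charge of -0.30 e at the transition state of the endo meta path and C4 with a charge of 0.21 e. The endo ortho path shows C4 with a charge of 0.06 e at the transition state of the endo ortho path and C9 with a charge of -0.11 e. Turning to the carbonyl unit, in rising order of the charge on C6 at the transition state: the endo ortho path, 0.10 e, and the exo ortho path, 0.10 e, about the same; the endo meta path, 0.16 e, and the exo meta path, 0.16 e, about the same. On its oxygen, in rising order of the charge on O2 at the transition state: the endo meta path, -0.52 e, and the exo meta path, -0.50 e, about the same; the exo ortho path, -0.40 e, and the endo ortho path, -0.39 e, about the same.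

Does the charge on C6 go along with the barrier here? Among the four paths, in every pair that differs in both, the lower barrier in electronic energy above the separated molecules at ωB97M-V/def2-TZVP//B3LYP-D3(BJ)/def2-SVP in the gas phase goes with the more positive charge on C6 at the transition state; in two further pairs the barrier differs though that charge does not. And the charge on O2? Among the four paths, in every pair that differs in both, the lower barrier in electronic energy above the separated molecules at ωB97M-V/def2-TZVP//B3LYP-D3(BJ)/def2-SVP in the gas phase goes with the more negative charge on O2 at the transition state; in two further pairs the barrier differs though that charge does not.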